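`CC/[CH:1]=[CH:9]/[C:4](C)=[CH2:5].NC(=O)[CH:3]=[CH2:8]`

The diene carries an ethyl group on C1 and a methyl group on C4, and the alkene carries a carbamoyl group on C3: `CC/[CH:1]=[CH:9]/[C:4](C)=[CH2:5].NC(=O)[CH:3]=[CH2:8]>>CC[C@@H:1]1[CH:9]=[C:4](C)[CH2:5][C@@H:3](C(N)=O)[CH2:8]1`. In the second member a nitro group stands on C3 in place of the carbamoyl group, in the alkene `[CH2:8]=[CH:3][N+](=O)[O-]`, and the diene stays as it was. Two bonds form, C1-C8 and C5-C3, so the varied group sits on an atom that gains a bond. C4-C9 rises to a double bond, while C5-C4, C9-C1 and C3-C8 each drop to a single bond.

What does this change do to the barrier? The forecaster reasoned that the comparison would come down to how strongly the group on C3 would activate the alkene. It reasoned that the amide nitrogen would feed its lone pair into the carbonyl and blunt the carbamoyl group as an acceptor. The forecaster expected the nitro group to pull harder, with two oxygens on a formally positive nitrogen drawing density from the alkene. The forecaster concluded that the nitro member would have the lower barrier and that the gap would be clear.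

For the energies, unless something else is named, barriers are counted from the separated molecules and given in electronic energy, in the gas phase, at ωB97M-V/def2-TZVP//B3LYP-D3(BJ)/def2-SVP. The blind forecast that the nitro member would have the lower barrier holds: the barrier in electronic energy above the separated molecules at ωB97M-V/def2-TZVP//B3LYP-D3(BJ)/def2-SVP in the gas phase for the nitro member, 16.0 kcal/mol, is lower than that for the carbamoyl member, 18.1 kcal/mol. In the calculation, the barrier in electronic energy above the separated molecules at ωB97M-V/def2-TZVP//B3LYP-D3(BJ)/def2-SVP in the gas phase of the nitro member lies 2.1 kcal/mol below that of the carbamoyl member. As for the size of that difference, the blind forecast of 5.0 kcal/mol for the gap by which the nitro member would lie below the other, both barriers taken in electronic energy above the separated molecules at ωB97M-V/def2-TZVP//B3LYP-D3(BJ)/def2-SVP in the gas phase, came out 2.9 kcal/mol too large.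

What do the two transition states look like? The carbamoyl member's is exo, with the carbamoyl C=O s-cis to the reacting C3-C8 double bond, the nitro member's is exo, and the reacting atoms form a ring of six atoms in each. Of the two new bonds, the one on the varied atom is C5-C3, and the other is C1-C8. In the optimised structures, C1-C8 at the transition state of the carbamoyl member, 2.13 Å, is shorter than C5-C3, 2.35 Å, and C1-C8 at the transition state of the nitro member, 2.13 Å, is shorter than C5-C3, 2.37 Å.

How far have the bonds come? Here the bond orders are of Wiberg's kind, in the IAO basis, at B3LYP-D3(BJ)/def2-SVP. The two members are about the same in the C5-C3 distance, the C1-C8 distance, the share of its change in bond order that C5-C3 has made and the share of its change in bond order that C1-C8 has made, all at the transition state. The transition state is early in both members.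

Where does the step end? The reaction energy in electronic energy between the separate, relaxed molecules of the two sides at ωB97M-V/def2-TZVP//B3LYP-D3(BJ)/def2-SVP in the gas phase for the nitro member, -50.1 kcal/mol, is lower than that for the carbamoyl member, -46.0 kcal/mol.

One question remains: how far do the barriers hang on the method? The barrier in electronic energy above the separated molecules at B3LYP-D3(BJ)/def2-SVP in the gas phase for the nitro member, 8.9 kcal/mol, is lower than that for the carbamoyl member, 11.8 kcal/mol.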